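`[H]/N=C(/N)[C:9](=O)[C:5](=[O:6])[NH:7]N`

Which bonds have to be made and broken among N7, C9, C5 and O6 in `[H]/N=C(/N)[C:9](=O)[C:5](=[O:6])[NH:7]N>>[O+:6]#[C-:5].[H]/N=C(/N)[C:9](=O)[NH:7]N`? This step is classed by the bonds that change in it: a carbon-nitrogen bond forms, a carbon-carbon bond breaks, a carbon-nitrogen bond breaks and a carbon-oxygen double bond becomes a triple bond; the other members are steps that start from one molecule, taken from a public data set and computed anew, that share this pattern. For the class it counts which bonds change and which of them share an atom, nothing else in the molecule; no member has more than 10 non-hydrogen atoms.

What is the reactant? It is a single open chain. At one end stands an amidine carbon, which bears an amino group and an imine nitrogen with its hydrogen and is bonded to C9. C9 is a ketone carbon with its own doubly bonded oxygen. C5 is the adjacent carbonyl carbon, joined to C9 by C9-C5, and O6 is the oxygen double-bonded to it. The other end of the chain is a hydrazide: C5 is bonded to N7, and N7 bears one hydrogen and a terminal amino group.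

What happens at C5? It is the atom common to both bonds that break, C9-C5 and N7-C5, and in this one step it is cut from both neighbours.

What is new in the products? N7-C9 is the new bond: C9 now bears N7 where it bore C5, as the carbonyl carbon of the hydrazide `[H]/N=C(/N)C(=O)NN`. C5 and O6 stand apart as carbon monoxide, `[C-:5]#[O+:6]`, drawn with a triple bond, a negative formal charge on C5 and a positive one on O6.

What do the labelled atoms form between these ends? At the saddle point, three of the four labelled atoms form a ring, and the other labelled atom lies outside it.

One level throughout, B3LYP-D3(BJ)/def2-SVP, geometries and harmonic frequencies included; 298.15 K, an ideal gas at 1 atm; in this class one molecule passes through the saddle point; each barrier is taken from the minimum at the reactant end of the path. Zero-point energy, thermal enthalpy and entropy all change on the way up; the first two changes, and minus the temperature times the third, make the electronic barrier a free energy of activation. In electronic energy the barrier is 61.2 kcal/mol, in free energy 59.4 kcal/mol: this step's correction comes to -1.8 kcal/mol. Counted over 61 of the class's steps, the correction has a median of -2.4 kcal/mol; the middle four fifths reach from -3.4 kcal/mol to -1.4 kcal/mol; the step told here lies inside that range. With 2.4 kcal/mol taken off, the electronic barrier met the barrier in free energy within 1.0 kcal/mol in at least four of five counted steps; the same serves for a further step of the class. For this step the median correction gives 58.8 kcal/mol, the computed barrier 59.4 kcal/mol: a gap of 0.6 kcal/mol, inside the margin.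

How often such an estimate holds was counted on some computed cases of the class; for further cases it may hold less often.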